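The question: for the step `c1cc(C2CCCC2)c[c:6]([N+:7]#[C-:1])c1>>c1cc(C2CCCC2)c[c:6]([C:1]#[N:7])c1`, how high is the barrier, how long are the two changing bonds at the saddle point, and on which side of the midpoint of the path does that saddle point lie?

A forecaster could see the two structures, the bonds that change, the level and the medium, and could see none of the calculation's numbers.

As drawn, from left to right, this step is a rearrangement of an isocyanide to a nitrile.

In the drawn reactant the arene carbon C6 carries N7, N7 is triple-bonded to the terminal carbon C1, and the formal charges stand as plus on N7 and minus on C1. In the drawn product C6 carries C1, C1 is triple-bonded to N7, and neither atom has a formal charge. The arene ring has six atoms, and a cyclopentyl ring of five atoms stands meta to C6. Two bonds change at C6: C6-C1 forms and C6-N7 breaks.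

The forecaster pictured one concerted shift. C6 would bridge C1 and N7 in a triangular arrangement and would keep a fairly strong interaction throughout. The forecaster thought the meta cyclopentyl ring would have no noticeable effect on the barrier. The forecaster reasoned that the pi system of the arene should help the electron-deficient bridging carbon. The forecaster argued that the triple bond of the small fragment would remain intact along the whole path, so that little bond energy would be given up. The forecaster inferred a definite barrier height from these arguments. At the saddle point C6-N7 was expected to be stretched but still bonded. C6-C1 was expected to be partly formed at the same point, and a distance was guessed for each of the two. The forecaster judged that a strongly exothermic step toward the nitrile would put the saddle point on the reactant side of the midpoint, and it concluded that the transition state would be early.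

Now the calculation, with the geometry to begin with. The path has a single stage. The optimised structure between the two minima carries a single imaginary frequency of 396i cm-1. C6-N7 makes up 81% of the stretching of the two forming and breaking bonds in the imaginary mode, and C6-C1 makes up 19% of the stretching of the two forming and breaking bonds in the imaginary mode.

The bond that breaks begins with a C6-N7 distance of 1.38 Å at the reactant end of the path. Next comes a C6-N7 distance of 1.79 Å at the transition state. The forecast of 1.80 Å for C6-N7 is 0.01 Å longer than the calculated value and counts as a hit.

The bond that forms is measured against a C6-C1 distance of 1.44 Å at the product end of the path. Against that stands a C6-C1 distance of 1.64 Å at the transition state. On this bond, the forecast of 1.92 Å for C6-C1 is 0.28 Å longer than the calculated value.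

Turning to the bonding, by bond order is meant the Wiberg bond order in the IAO basis, by charge the IAO charge, at B3LYP-D3(BJ)/def2-SVP. The optimised structure carries a C6-C1 bond order of 0.69 at the transition state and a C6-N7 bond order of 0.44. C6-C1 has covered 62% of the way to its product bond order, and C6-N7 has covered 60% of the way to its product bond order. The two forming and breaking bonds have made 61% of their change in bond order on average. The blind forecast that the transition state would be early does not hold: this is a late transition state.

The energies remain to be answered. Unless something else is named, an energy here is an electronic energy at B3LYP-D3(BJ)/def2-TZVP on geometries from B3LYP-D3(BJ)/def2-SVP in the gas phase, and a barrier is counted from the minimum at the reactant end of the path. The step as a whole comes with a reaction energy in electronic energy between the minima at the two ends of the path at B3LYP-D3(BJ)/def2-TZVP//B3LYP-D3(BJ)/def2-SVP in the gas phase that comes to -20.9 kcal/mol.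

A continuum around the molecule is one further question, asked with two models of two solvents in the calculation. Going from the gas phase to the SMD (solvation model based on density) continuum model of acetonitrile at B3LYP-D3(BJ)/def2-SVP, in electronic energy, moves the barrier, counted from the reactant at its lowest located minimum, by 0.6 kcal/mol, which counts as about the same. Going from the gas phase to the SMD (solvation model based on density) continuum model of toluene at B3LYP-D3(BJ)/def2-SVP, in electronic energy, moves the barrier, counted from the reactant at its lowest located minimum, by 0.3 kcal/mol, which counts as about the same.

The height of the climb itself is the last item, taken across five levels on one set of geometries. The barrier in electronic energy above the minimum at the reactant end of the path in the gas phase, always with the saddle point and the minima on both sides as optimised at B3LYP-D3(BJ)/def2-SVP, comes to 42.1 kcal/mol at B3LYP-D3(BJ)/def2-SVP, 38.7 kcal/mol at B3LYP/6-31G(d), 39.0 kcal/mol at B3LYP-D3(BJ)/6-31G(d), 41.2 kcal/mol at PBE0-D3(BJ)/def2-SVP and 39.3 kcal/mol at B3LYP-D3(BJ)/def2-TZVP. The blind forecast of 37.0 kcal/mol for the barrier in electronic energy above the minimum at the reactant end of the path at B3LYP-D3(BJ)/def2-TZVP//B3LYP-D3(BJ)/def2-SVP in the gas phase lies 2.3 kcal/mol under the calculated value.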